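`COC(=O)O[C:2]1=[C:1](C(F)(F)F)[C@H:4]2CC[C@@H:8]1[C:3]2=[O:7]>>COC(=O)O[C:2]1=[CH:8]CC[CH:4]=[C:1]1C(F)(F)F.[C-:3]#[O+:7]`

`CCC[C:2]1=[C:1](C(F)(F)F)[C@H:4]2CC[C@@H:8]1[C:3]2=[O:7]>>CCC[C:2]1=[CH:8]CC[CH:4]=[C:1]1C(F)(F)F.[C-:3]#[O+:7]`

Taken from left to right as drawn, the one reaction is a cheletropic loss of carbon monoxide from a cyclic ketone to a diene and so is the other.

Single change between the two structures: the group on C2. The methoxycarbonyloxy member has a methoxycarbonyloxy group there, joined to C2 through an oxygen atom; the propyl member has a propyl group, joined through a methylene carbon. Left-hand side of each reaction: one bicyclic ketone. Its six-membered carbon ring runs C1, C2, C8, two methylene carbons, C4, and the carbonyl carbon C3, bearing O7, bridges C4 and C8. Right-hand side: two molecules, a monocyclic six-membered ring and carbon monoxide, which is C3 and O7. What changes is the same in both members. Two bonds break, C4-C3 and C8-C3, so the one-carbon bridge is gone. C4-C1 rises to a double bond and C2-C8 rises to a double bond, and C1-C2 drops to a single bond. C3-O7, a double bond on the left, is drawn as a triple bond on the right, with a formal negative charge on C3 and a formal positive charge on O7. The changed group sits on C2 on both sides, so it is on an atom whose bonds change. C2 is also bonded to C8, one end of a broken bond, which puts C3 two bonds from C2 on the left-hand side.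

The four numbers rest on the structures optimised at B3LYP-D3(BJ)/def2-SVP; neither the kind of energy nor the medium changes: each number is an electronic reaction energy in the gas phase; reaction energies are ranked with their signs, the more negative being the lower, and not ranked at 1.0 kcal/mol or less apart; for both members the reaction energy is taken between the separate, relaxed molecules of the two sides, right-hand side less left-hand side. The methoxycarbonyloxy member has a reaction energy of 6.9 kcal/mol at B3LYP/def2-SVP, the propyl member one of 8.1 kcal/mol; the difference comes to 1.2 kcal/mol, and the lower value belongs to the methoxycarbonyloxy member. For the reaction energy at B3LYP-D3(BJ)/def2-SVP the calculation returns 10.8 kcal/mol for the methoxycarbonyloxy member and 12.3 kcal/mol for the propyl member: a difference of 1.5 kcal/mol, and the methoxycarbonyloxy member lies lower. The difference, the propyl member's reaction energy less the methoxycarbonyloxy member's, is itself a reaction energy: that of a formal exchange, the propyl member's reaction run forwards and the methoxycarbonyloxy member's run backwards. Between B3LYP/def2-SVP and B3LYP-D3(BJ)/def2-SVP the shifts in reaction energy are +3.9 kcal/mol for the methoxycarbonyloxy member, +4.2 kcal/mol for the propyl member; that takes the difference from +1.2 kcal/mol to +1.5 kcal/mol: a change of 0.3 kcal/mol. For this class the count runs over 320 pairs, which draw on 264 reactions: one reaction energy shifts by 3.9 kcal/mol and a pair's difference by 0.2 kcal/mol (median sizes); in eight pairs out of ten the difference changes by 0.4 kcal/mol at most; ranking is possible at B3LYP/def2-SVP for 192 pairs: at B3LYP-D3(BJ)/def2-SVP the ranking comes out the same in 178, opposite in none, too close to call in 14; this pair was itself counted. If the pair is a new one of this class, the difference at B3LYP-D3(BJ)/def2-SVP can be put equal to the one at B3LYP/def2-SVP, a rule that is off by 0.4 kcal/mol or less eight times out of ten; in 178 of the 192 ranked pairs the lower member stays the same; one reaction energy alone shifts by 3.9 kcal/mol in the median, at least double the 0.2 kcal/mol of a difference; whether either level is right in itself, these counts do not say. For this pair the rule is off by 0.3 kcal/mol, a miss within the 0.4 kcal/mol that covers eight pairs in ten; at B3LYP/def2-SVP as at B3LYP-D3(BJ)/def2-SVP, the lower reaction energy belongs to the methoxycarbonyloxy member.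

How often such an estimate holds was counted on some computed cases of the class; for further cases it may hold less often.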